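`c1ccc(/[CH:7]=[CH:3]\[CH2:1][N:4]=[N+:2]=[N-:6])nc1>>c1ccc([C@@H:7]([N:6]=[N+:2]=[N-:4])[CH:3]=[CH2:1])nc1`

`CC(C)(C)/[CH:7]=[CH:3]\[CH2:1][N:4]=[N+:2]=[N-:6]>>CC(C)(C)[C@H:7]([CH:3]=[CH2:1])[N:6]=[N+:2]=[N-:4]`

The pair shown is made of two reactions of a single class: each time, from left to right as drawn, a [3,3]-sigmatropic shift of an allylic azide (Winstein rearrangement).

Both the 2-pyridyl member and the tert-butyl member are built on one three-carbon allyl chain, C1, C3 and C7, and one azide with the nitrogens N4, N2 and N6. On the left-hand side of each reaction, the azide is attached through N4 to the methylene carbon C1, N6 is its free end, and the double bond lies between C3 and C7. On the right-hand side, the azide is attached through N6 to C7, N4 is its free end, and C1 is the end carbon of a vinyl group. The right-hand side has the N6-C7 bond, which the left-hand side lacks, and N4-C1 is gone. C1-C3 rises to a double bond, and C3-C7 drops to a single bond. The one group that is changed is the substituent on C7: a pyridine ring in the 2-pyridyl member, joined through the ring carbon next to its nitrogen, and a tert-butyl group in the tert-butyl member, joined through its central carbon. On the left-hand side, this group stands on an alkene carbon, with C3 between it and the azide-bearing C1. On the right-hand side, it stands on the azide-bearing carbon itself.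

Right-hand side less left-hand side, taken between the reactant and the product, each at its lowest located minimum: that is either member's reaction energy; the reaction energies compared are electronic ones, for the gas phase; which member has the lower, that is the more negative, reaction energy is said only for differences above 1.0 kcal/mol; structures are not part of the comparison: reactants and products are those optimised at B3LYP-D3(BJ)/def2-SVP for both levels. For the reaction energy at B3LYP/def2-SVP the calculation returns 4.9 kcal/mol for the 2-pyridyl member and -2.6 kcal/mol for the tert-butyl member: a difference of 7.5 kcal/mol, and the tert-butyl member lies lower. The 2-pyridyl member has a reaction energy of 5.2 kcal/mol at B3LYP-D3(BJ)/def2-SVP, the tert-butyl member one of -3.2 kcal/mol, so that the tert-butyl member lies 8.4 kcal/mol lower. The difference, the tert-butyl member's reaction energy less the 2-pyridyl member's, is what a formal exchange would cost or give: the tert-butyl member's reaction forwards together with the 2-pyridyl member's backwards. The shifts from B3LYP/def2-SVP to B3LYP-D3(BJ)/def2-SVP are +0.3 kcal/mol (the 2-pyridyl member) and -0.6 kcal/mol (the tert-butyl member); that takes the difference from -7.5 kcal/mol to -8.4 kcal/mol: a change of 0.9 kcal/mol. In this class, where 107 pairs of 83 reactions are counted, by size, reaction energies shift by 0.6 kcal/mol in the median and differences change by 0.4 kcal/mol; eight in ten differences change by no more than 0.9 kcal/mol; ranking is possible at B3LYP/def2-SVP for 82 pairs: at B3LYP-D3(BJ)/def2-SVP the ranking comes out the same in 78, opposite in 1, too close to call in 3; the pairs counted for the class include this pair. In the case of one more pair from this class, the difference at B3LYP/def2-SVP serves as the estimate at B3LYP-D3(BJ)/def2-SVP, to within 0.9 kcal/mol eight times out of ten; the ranking is kept in 78 of 82 ranked pairs; for a single reaction energy the median shift is 0.6 kcal/mol: above a difference's 0.4 kcal/mol, yet under twice that; agreement between the two settings is counted; the accuracy of either level is a separate matter. Held against that rule, this pair's difference changes by 0.9 kcal/mol, within the rule's 0.9 kcal/mol; and the tert-butyl member keeps the lower reaction energy from B3LYP/def2-SVP to B3LYP-D3(BJ)/def2-SVP.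

How often such an estimate holds was counted on some computed cases of the class; for further cases it may hold less often.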